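Picture what the forecaster thought on seeing these two molecules: it thought of a four-centre closure that should gain no special electronic help. Here are the structures you have. The reactants are `N[C:7](N)=[NH:4]` and `C[C:3](C)=[CH2:2]`, and the product is the four-membered ring `C[C:3]1(C)[NH:4][C:7](N)(N)[CH2:2]1`. Two new bonds must appear between these pictures. C2-C7 forms, and C3-N4 forms. C3-C2 drops to a single bond, and C7-N4 drops to a single bond as well. The reacting atoms make a ring of four at the saddle point.

Which of the new bonds would be the tighter one there? The forecaster reasoned that the polarities of the two partners were matched. It reasoned that C2 was the electron-rich atom of the alkene and that C7 was the electron-poor atom of the other partner. The forecaster concluded that the contact between these two carbons should be the closer one. It reasoned that the two methyl groups on C3 would get in the way of N4, so the forecaster expected the carbon-nitrogen contact to be the wider one.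

How high would the barrier be? The forecaster argued that the unfavourable topology, the loss of two pi bonds and the small ring of the product should all cost energy. It thought that the amino groups on C7 would help only weakly. And the look of the transition state? The forecaster assumed a reaction close to thermoneutral, and it judged that the saddle point would be central.

Now turn to the calculation, geometry before energy. It gives C2-C7 at 2.51 Å and C3-N4 at 1.67 Å at the transition state. A word on definitions before you read further: the bond orders are of Wiberg's kind, in the IAO basis and the charges are IAO charges, at B3LYP-D3(BJ)/def2-SVP on the data set's geometries. On the two new bonds, the bond order of C3-N4 at the transition state, 0.70, is larger than that of C2-C7, 0.13. On how far each has come: C2-C7 has made 13% of its change in bond order at the transition state, and C3-N4 has made 72% of its change in bond order. For the pair, the two forming bonds have made 43% of their change in bond order on average. The two old pi bonds appear in the calculation as C3-C2 with a bond order of 1.14 and C7-N4 with a bond order of 1.25. Where does the charge sit? The calculation puts -0.75 e on C2 and 0.47 e on C7.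

For the energies you need a convention: barriers are counted from the separate reactants, each as the data set optimised it on its own; unless something else is named they are given in electronic energy, in the gas phase, at B3LYP-D3/TZVP. The energies are the RGD1 data set's own, at B3LYP-D3/TZVP; the set assigned the saddle point to this reaction with a trained classifier and reports no path followed from it at a DFT level; bond orders and charges are ours, at B3LYP-D3(BJ)/def2-SVP on the data set's geometries. The calculation gives a barrier of 57.2 kcal/mol in electronic energy at B3LYP-D3/TZVP in the gas phase (above the separate reactants, each as the data set optimised it on its own). Between the two sides it gives a reaction energy of 6.1 kcal/mol in electronic energy at B3LYP-D3/TZVP in the gas phase (between the molecules of the two sides, each as the data set optimised it on its own). For the way back it gives a reverse barrier of 51.2 kcal/mol in electronic energy at B3LYP-D3/TZVP in the gas phase (above the product as the data set optimised it on its own).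

Now go through the guesses one at a time. On the carbon-carbon contact: the blind forecast of 2.05 Å for C2-C7 at the transition state came out 0.46 Å too short. On the carbon-nitrogen contact: the forecast of 2.35 Å for C3-N4 came out 0.68 Å too long. On the height of the climb: the blind forecast of 45.0 kcal/mol for the barrier in electronic energy at B3LYP-D3/TZVP in the gas phase (above the separate reactants, each as the data set optimised it on its own) came out 12.2 kcal/mol too low. On the look of the saddle point: the blind forecast that the transition state would be central holds: the transition state is central.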